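The question is which bonds change when diethoxyketene and propyne combine in this step, and what barrier the step has. In `CCO[C:3](OCC)=[C:9]=O.C[C:7]#[CH:8]>>CCO[C:3]1(OCC)[C:9](=O)[C:7](C)=[CH:8]1`, two ethoxy groups sit on C3, C9 next to it carries the ketene oxygen, a methyl group sits on C7, and a hydrogen sits on C8. The step drawn here, read from left to right, is a [2+2] cycloaddition of a ketene with an alkyne to a cyclobutenone. One molecule is diethoxyketene. Its reacting carbons are C3 and C9: C3 is double-bonded to C9, and C9 is double-bonded to the ketene oxygen. Both ethoxy groups are bound to C3 through their oxygen atoms, so C3 bears no hydrogen. The other molecule is propyne, a terminal alkyne. Its reacting carbons, C7 and C8, are joined by the triple bond; C7 is the internal carbon, bearing the methyl group, and C8 is the terminal carbon, bearing the hydrogen. Two bonds form, and each joins a carbon of the ketene to a carbon of the alkyne. C3-C8 forms between the carbon with the two ethoxy groups and the terminal alkyne carbon. C9-C7 forms between the central ketene carbon and the alkyne carbon with the methyl group. C3-C9 drops to a single bond, and C7-C8 drops to a double bond. New in the product is a four-membered carbon ring of C3, C9, C7 and C8, in which C3 is a saturated carbon bearing both ethoxy groups, C9 is a ketone carbon, and the ring double bond joins C7, with its methyl group, to C8, with its hydrogen. The geometries come from B3LYP-D3(BJ)/def2-SVP; the barriers, electronic energies in the gas phase, count from the separated molecules. Between B3LYP-D3(BJ)/def2-SVP and B3LYP-D3(BJ)/def2-TZVP this step's barrier moves by +2.9 kcal/mol: from 8.9 kcal/mol to 11.8 kcal/mol. For that change the class's median is +2.9 kcal/mol over 33 steps computed alike; eight of ten lie between +2.2 kcal/mol and +3.8 kcal/mol; this step lies inside that span. For a next step of this class computed alike: add the class's median to the barrier at B3LYP-D3(BJ)/def2-SVP and allow for 0.9 kcal/mol: in eight of ten or more of these steps the sum lay that near the barrier at B3LYP-D3(BJ)/def2-TZVP. For this step the sum is 11.8 kcal/mol and the barrier at B3LYP-D3(BJ)/def2-TZVP 11.8 kcal/mol: 0.0 kcal/mol apart, within the allowance; with nothing added the two barriers lie 2.9 kcal/mol apart; this step is one of the 33 steps counted.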